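`[c:2]1(c2c(nc(C)[cH:6]1)ccc(c2)NC(Nc1cc(c(cc1)Cl)Cl)=O)[NH:7][C:1]([c:3]1cc(ccc1)Cl)=[O:5]`

Beside the moving bond we find, on the carbonyl carbon C1, the oxygen O5 and a chlorophenyl ring attached through C3, and on the nitrogen N7, the hydrogen H7 and the quinoline carbon C2; that quinoline carries a methyl group on its pyridine ring and, on its benzo ring, a urea arm ending in a dichlorophenyl ring: `[c:2]1(c2c(nc(C)[cH:6]1)ccc(c2)NC(Nc1cc(c(cc1)Cl)Cl)=O)[NH:7][C:1]([c:3]1cc(ccc1)Cl)=[O:5]`. What happens here is a rotation around the carbon-nitrogen bond of an N-aryl amide. We take the C1 end as our fixed frame and let N7 carry H7 and C2 round the axis. In the form it leaves C2 stands on the side of O5, and in the form it reaches H7 does. Both energies and geometries stem from a neural network potential named OrbMol v2. Now we ask what the drawing leaves open. Through which angles do H7 and C2 pass as the turn proceeds, and where do they stand at the top relative to the carbonyl plane? Does C1-N7 stretch at the top, and does N7 stay flat or pucker into a pyramid there? Does C1-O5 answer with any change, and does C1-C3 feel it? Do the rings on either side hold still, or do they ride along? And what does the whole turn cost, in each direction?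

We take the torsions first. The torsion O5-C1-N7-H7 reads 76° in the transition state, against about 175° in the form it leaves and about 10° in the form it reaches. The torsion O5-C1-N7-C2 reads -63° at the saddle point, against about -5° in the form it leaves and about -155° in the form it reaches. Together these place the top of the turn. At the saddle point C2 and H7 straddle the carbonyl plane and lean toward O5. Next come the bonds and angles at the centre of the motion. In the form it leaves C1-N7 is 1.37 Å, at the saddle point 1.44 Å, in the form it reaches 1.38 Å. The sum of the three bond angles at N7 moves from 360° through about 345° in the transition state to 358°. Then we check the neighbours. In the form it leaves C1-O5 is 1.21 Å, at the transition state 1.20 Å, in the form it reaches 1.21 Å. C1-C3 goes from 1.50 Å through 1.49 Å in the transition structure to 1.50 Å. The quinoline has its own motion to report. The departure from flat about C2-N7 reads about 20° at the saddle, against about 10° in the form it leaves and about 30° in the form it reaches. C1-C3 turns as well on the way. The potential imitates ωB97M-V/def2-TZVPD. With the geometry in hand, we write the energies on the board. Gas-phase electronic energy is meant, measured from the starting form. We read a 13.4 kcal/mol barrier. A single initial conformer stands behind the barrier. From the top, we count 9.9 kcal/mol for the reverse step. Counted from the start, the final form is 3.5 kcal/mol higher. Just one of the two paths over the top was calculated.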